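The forecaster saw the drawn structures, the bonds that change, the level, the medium and what was asked. It saw no number of the calculation.

The step as drawn is `CC[C:2](=O)[O:5]/[CH:3]=[N:6]/c1ccncc1>>CC[C:2](=O)[N:6](c1ccncc1)[CH:3]=[O:5]`. As drawn, from left to right, this step is a Mumm rearrangement.

What do the structures say? On the left, C2 is the carbonyl carbon of a propanoyl group and is bonded to O5. O5 is bonded to C3, a carbon with one hydrogen, and C3 carries a double bond to N6. N6 bears a pyridyl ring, attached through the ring carbon opposite the ring nitrogen. On the right, N6 bears C2, C3 and the pyridyl ring, and C3 carries a double bond to O5. N6-C2 forms and O5-C2 breaks. C3-O5 rises to a double bond, and C3-N6 drops to a single bond.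

How high should the barrier be? The forecaster reasoned that the lone pair on N6 would attack C2 and that O5-C2 would lengthen in the same motion. It pictured one concerted shift through a small puckered ring, with no discrete tetrahedral intermediate. It expected that ring and a poor alignment of the nitrogen lone pair with the carbonyl group to raise the barrier. The pyridyl ring was thought to make N6 somewhat less nucleophilic. It was also expected to stabilize negative charge developing on that nitrogen. The ethyl group on C2 should offer no electronic help and no serious hindrance. From these points the forecaster inferred a figure for the barrier.

Where should the two bonds stand at the saddle point? The forecaster expected N6-C2 to have come a good way toward a bond. It expected O5-C2 to have stretched from a normal ester length. It guessed one distance for each, with an approximately synchronous exchange between them. The forecaster reasoned that the geometric constraint of the small ring would pin the saddle point near the midpoint. It concluded that the transition state would be central.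

Now the barrier. For the energies, the level is B3LYP-D3(BJ)/def2-SVP in the gas phase, the energies are given in electronic energy and a barrier is counted from the reactant at its lowest located minimum, unless something else is named. One set of structures serves four levels. The first of them yields a 22.4 kcal/mol barrier at M06-2X/6-311+G(d,p)//B3LYP-D3(BJ)/def2-SVP in the gas phase, in electronic energy, above the reactant at its lowest located minimum. The second comes to an 18.5 kcal/mol barrier at PBE0-D3(BJ)/def2-SVP//B3LYP-D3(BJ)/def2-SVP in the gas phase, in electronic energy, above the reactant at its lowest located minimum. The third stands at a 19.7 kcal/mol barrier at ωB97X-D/6-311+G(d,p)//B3LYP-D3(BJ)/def2-SVP in the gas phase, in electronic energy, above the reactant at its lowest located minimum. The level of the geometries itself yields an 18.0 kcal/mol barrier at B3LYP-D3(BJ)/def2-SVP in the gas phase, in electronic energy, above the reactant at its lowest located minimum. The blind forecast of 30.0 kcal/mol for the barrier in electronic energy above the reactant at its lowest located minimum at B3LYP-D3(BJ)/def2-SVP in the gas phase lies 12.0 kcal/mol over the calculated value.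

What does the whole step release or cost? The calculation arrives at a -15.8 kcal/mol reaction energy at B3LYP-D3(BJ)/def2-SVP in the gas phase, in electronic energy, between the reactant and the product, each at its lowest located minimum.

How long are the two bonds at the saddle point? For the new bond, the path closes with N6-C2 measuring 1.43 Å at the product end of the path and passes on its way through N6-C2 measuring 1.95 Å at the transition state. The forecast of 1.85 Å for N6-C2 is 0.10 Å shorter than the calculated value and counts as a hit. For the breaking bond, the path opens with O5-C2 measuring 1.41 Å at the reactant end of the path, and then comes O5-C2 measuring 1.85 Å at the transition state. The forecast of 1.65 Å for O5-C2 is 0.20 Å shorter than the calculated value.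

What does the transition state look like? The bond orders are of Wiberg's kind, in the IAO basis and the charges are IAO charges. The optimised structure has a bond order of 0.38 for N6-C2 at the transition state and a bond order of 0.41 for O5-C2. Around C3 it has a bond order of 1.41 for C3-O5 and a bond order of 1.49 for C3-N6. The charge on the oxygen runs from -0.32 e on O5 at the reactant end of the path to -0.42 e on O5 at the transition state. The nitrogen goes from -0.32 e on N6 at the reactant end of the path to -0.29 e on N6 at the transition state. N6-C2 has made 36% of its change in bond order, and O5-C2 has made 56% of its change in bond order. On average the two forming and breaking bonds stand at 46% of their change in bond order. The computed structure comes with a synchronicity of 0.79 at the transition state. The blind forecast that the transition state would be central holds: this is a central transition state.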